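`C[C:6](=O)/[C:8](O)=[C:1](/C)[O:5]O`

Which groups sit at the reacting atoms? In the reactant, C1 bears a methyl group and, through O5, a hydroperoxy group. C8, joined to C1 by a double bond, bears a hydroxyl group and an acetyl group, whose carbonyl carbon is C6. The reaction as drawn is `C[C:6](=O)/[C:8](O)=[C:1](/C)[O:5]O>>C[C:1]#[C:8]O.C[C:6](=O)[O:5]O`. Sorted by what happens to the bonds, this step stands with steps that start from one molecule, from a public data set, recomputed alike, in which likewise a carbon-oxygen bond forms, a carbon-carbon bond breaks, a carbon-oxygen bond breaks and a carbon-carbon double bond becomes a triple bond. The class takes in which changing bonds share an atom and leaves out all else in a structure; in size the members go up to 10 non-hydrogen atoms.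

Which bonds are made and broken? The C6-O5 bond forms, and this new bond joins the peroxy oxygen to the carbonyl carbon of the acetyl group. The C1-O5 bond breaks, which parts that oxygen from the alkene carbon. The C8-C6 bond breaks as well, which parts the acetyl carbon from the hydroxyl-bearing alkene carbon.

What do the reacting atoms form at the saddle point? There C1, C8, C6 and O5 stand in a ring of four atoms.

What is new in the products? The single reactant gives two molecules. In the ynol `C[C:1]#[C:8]O`, the C8-C1 bond rises to a triple bond, with the methyl group on C1 and the hydroxyl group on C8. In peracetic acid, `C[C:6](=O)[O:5]O`, C6 now bears O5 as its peroxy oxygen.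

Barriers from the minimum at the reactant end of the path, in electronic energy, in the gas phase, on geometries optimised at B3LYP-D3(BJ)/def2-SVP. At B3LYP-D3(BJ)/def2-SVP this step's barrier is 73.8 kcal/mol, at ωB97M-V/def2-TZVP 72.4 kcal/mol: a move by -1.4 kcal/mol. Of its class 87 steps are computed alike: for them that move has a median of +0.3 kcal/mol, and eight of ten lie between -4.0 kcal/mol and +4.1 kcal/mol: this step lies inside that span. Between B3LYP-D3(BJ)/def2-SVP and ωB97M-V/def2-TZVP the class's median move is small, +0.3 kcal/mol: on a next step of this class computed alike it is the allowance that counts: 4.3 kcal/mol around the barrier at B3LYP-D3(BJ)/def2-SVP with the median added, as in eight of ten or more of these steps. With nothing added this step's barriers at B3LYP-D3(BJ)/def2-SVP and at ωB97M-V/def2-TZVP lie 1.4 kcal/mol apart; the class's median added gives a sum of 74.1 kcal/mol, 1.7 kcal/mol away: within the allowance; on this step the median added makes the miss larger, not smaller. This step belongs to the 87 steps counted.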